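Begin with the groups on the reacting atoms, as drawn, and trust nothing else yet: `O=c1o[cH:4][cH:2][cH:9][cH:6]1.CS[C:5]#[C:1]C>>CS[C:5]1=[C:1](C)[C@@H:6]2C(=O)O[C@H:4]1[CH:2]=[CH:9]2`. The ring of `O=c1[cH:6][cH:9][cH:2][cH:4]o1` has six atoms. C6 is bonded to the carbonyl carbon of the lactone, and C4 is bonded to the ring oxygen. C2 and C9 lie between these two ring carbons. In `C[C:1]#[C:5]SC` the triple bond joins C5 and C1. C5 carries the sulfur of the methylthio group, and C1 carries a methyl group. Two bonds form: C6-C1 and C4-C5. C9-C2 rises to a double bond, C6-C9 and C2-C4 drop to single bonds, and C1-C5 drops to a double bond, which gives `CSC1=C(C)[C@H]2C=C[C@@H]1OC2=O`.

The step drawn here, read from left to right, is a Diels-Alder reaction of a 2-pyrone with an alkyne.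

From these structures the forecaster reasoned that the carbonyl would draw density out of the ring. It reasoned, mistakenly, that this pull should be strongest at C6, when the carbonyl in fact makes the far end of the diene, C4, the electrophilic one. The forecaster argued that the sulfur would donate its lone pair into the triple bond and would enrich C1. So, on that mistaken view of the ring, C1 should reach toward C6, and C6-C1 should change ahead of C4-C5. The path should still run in one stage. The forecaster judged the ring a reluctant diene and the alkyne a poorer partner than an alkene. It reasoned that both would push the barrier up. The forecaster concluded that the transition state should be central.

Each of these claims needs a test. For that test, unless something else is named, an energy here is an electronic energy at B3LYP-D3(BJ)/def2-SVP in the gas phase, and a barrier is counted from the complex of the two partners. The bond orders are of Wiberg's kind, in the IAO basis.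

Where does the transition state lie? The transition state comes at 40% of the stretch of the path in which the bonds change. And what do C6-C1 and C4-C5 show there? At 40% of the stretch of the path in which the bonds change the electronic energy at B3LYP-D3(BJ)/def2-SVP in the gas phase is 26.5 kcal/mol above the complex of the two partners, with C6-C1 at 2.29 Å (bond order 0.29), C4-C5 at 2.18 Å (0.35).

How high is the barrier? The calculation yields a barrier of 28.5 kcal/mol in electronic energy above the complex of the two partners at ωB97M-V/def2-TZVP//B3LYP-D3(BJ)/def2-SVP in the gas phase. It also yields a barrier of 26.5 kcal/mol in electronic energy above the complex of the two partners at B3LYP-D3(BJ)/def2-SVP in the gas phase. The blind forecast of 24.0 kcal/mol for the barrier in electronic energy above the complex of the two partners at B3LYP-D3(BJ)/def2-SVP in the gas phase lies 2.5 kcal/mol under the calculated value.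

How far have the bonds come at the transition state? The blind forecast that the transition state would be central does not hold: judged by how far the bond changes have come at the transition state, 33% on average (under 40% early, over 60% late), the transition state is early; the per cent of the stretch says where it lies on the way, which is another measure.

Which of C6-C1 and C4-C5 moves sooner? C6-C1 reaches half of its change at 55% of the stretch of the path in which the bonds change, and C4-C5 reaches half of its change at 49% of that stretch. On the sequence, the blind forecast that C6-C1 would change before C4-C5 along the path has the numbers leaning against it: they put C4-C5 ahead, though not by enough on every measure for a firm call. As for the shape of the path, the forecast that the path would run in one stage holds: along the path the bonds change in one stage.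

Where do C6-C1 and C4-C5 stand on the product side of the transition state? At 77% of the stretch of the path in which the bonds change the electronic energy at B3LYP-D3(BJ)/def2-SVP in the gas phase is 4.0 kcal/mol above the complex of the two partners, with C6-C1 at 1.91 Å (bond order 0.73), C4-C5 at 1.74 Å (0.84). At 77% of that stretch the path is not yet at its end: the energy there lies 30.6 kcal/mol above the minimum at the product end of the path. The step as a whole has a reaction energy in electronic energy between the minima at the two ends of the path at B3LYP-D3(BJ)/def2-SVP in the gas phase that comes to -26.6 kcal/mol.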